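What barrier and what transition state belong to the step that turns `N#[C:1][O:9][C:2](=O)[NH2:3]` into `O=C=O` and `N#CN`?

The forecaster thought of one four-centre rearrangement in which N3 would leave C2 and attach to C1 while O9 would part from C1. It pictured C2, N3, C1 and O9 as a cyclic arrangement at the transition state. The forecaster reasoned that such an arrangement would be poor for orbital overlap and would therefore cost energy. It reasoned that the lone pair of N3 should be delocalised into the carbonyl, which would leave a weak nucleophile for the attack on C1. It thought that the nitrile carbon would be only modestly electrophilic. The forecaster argued that the two stable products would supply a strong drive. That drive should ease the barrier compared with a thermoneutral four-centre shift. The forecaster judged these opposing pulls and settled on one figure for the barrier.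

The forecaster expected C2-N3 to be stretched beyond its amide length with the bond still partly present. It expected N3-C1 to be still long at the transition state because the nitrogen would have only started to bond to C1. The forecaster assumed that the two partial bonds would be roughly equally developed. It reasoned that the exothermicity would offset the intrinsic lateness of a bond-forming step at an unsaturated carbon, so the transition state should be central.

Now to the calculation, starting from the drawing. In the reactant O9 joins C1 to C2, and N3 sits on C2 beside the carbonyl oxygen. N3-C1 forms, O9-C1 breaks and C2-N3 breaks, while C2-O9 rises to a double bond. C2 and O9 leave in carbon dioxide, and N3 ends on C1 in the other product. The calculation locates a saddle point with a single imaginary frequency of 565i cm-1, and the reacting atoms form a ring of four atoms there.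

How high does this saddle point lie? Unless something else is named, an energy here is an electronic energy at M06-2X/def2-TZVP on geometries from B3LYP-D3(BJ)/def2-SVP in the gas phase, and a barrier is counted from the minimum at the reactant end of the path. Reaching it takes a barrier of 52.6 kcal/mol in electronic energy above the minimum at the reactant end of the path at M06-2X/def2-TZVP//B3LYP-D3(BJ)/def2-SVP in the gas phase. The blind forecast of 38.0 kcal/mol for the barrier in electronic energy above the minimum at the reactant end of the path at M06-2X/def2-TZVP//B3LYP-D3(BJ)/def2-SVP in the gas phase lies 14.6 kcal/mol under the calculated value. The path then ends with a -18.3 kcal/mol reaction energy in electronic energy between the minima at the two ends of the path at M06-2X/def2-TZVP//B3LYP-D3(BJ)/def2-SVP in the gas phase.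

Next comes the geometry of the reacting bonds. The calculation has a C2-N3 distance of 1.35 Å at the reactant end of the path and a C2-N3 distance of 1.54 Å at the transition state. The forecast of 1.75 Å for C2-N3 is 0.21 Å longer than the calculated value. The new bond stands at an N3-C1 distance of 1.60 Å. The forecast of 1.80 Å for N3-C1 is 0.20 Å longer than the calculated value. The finished bond has an N3-C1 distance of 1.34 Å at the product end of the path. On the oxygen side the optimised structures have an O9-C1 distance of 1.29 Å at the reactant end of the path and an O9-C1 distance of 1.58 Å at the transition state.

The electrons come next. Bond orders are Wiberg bond orders in the IAO basis and charges are IAO charges, at B3LYP-D3(BJ)/def2-SVP. The saddle structure carries an N3-C1 bond order of 0.69 at the transition state and an O9-C1 bond order of 0.63. Its other two bonds show a C2-N3 bond order of 0.79 and a C2-O9 bond order of 1.23. Between the two breaking bonds, the bond order of O9-C1 at the transition state, 0.63, is smaller than that of C2-N3, 0.79. At the nitrogen the path has N3 with a charge of -0.49 e at the reactant end of the path and N3 with a charge of -0.34 e at the transition state. At the oxygen it has O9 with a charge of -0.28 e at the reactant end of the path and O9 with a charge of -0.34 e at the transition state. The two carbons appear as C1 with a charge of 0.29 e at the reactant end of the path and C1 with a charge of 0.22 e at the transition state, then C2 with a charge of 0.59 e at the reactant end of the path and C2 with a charge of 0.60 e at the transition state.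

Which motions make up the crossing of the saddle point? Of the stretching of the three forming and breaking bonds in the imaginary mode, N3-C1 makes up 45%, and of the stretching of the three forming and breaking bonds in the imaginary mode, O9-C1 makes up 44%. Of the stretching of the three forming and breaking bonds in the imaginary mode, C2-N3 makes up 11%.

How far has each bond come? N3-C1 has made 56% of its change in bond order at the transition state. O9-C1 has made 46% of its change in bond order, and C2-N3 has made 37% of its change in bond order. On average the three forming and breaking bonds stand at 47% of their change in bond order, with a synchronicity of 0.89 at the transition state. On the position of the saddle point along the path, the blind forecast that the transition state would be central holds: the saddle point is central.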